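Three bonds have to break and one has to form in `CC(C)c1ccc[c:7](-[c:2]2[n:3][o:1][c:9](=O)[o:6]2)c1>>CC(C)c1ccc[c:7]([N:3]=[C:2]=[O:6])c1.O=[C:9]=[O:1]`: C7-N3 forms, and C7-C2, N3-O1 and C9-O6 break. The starting molecule has a five-membered ring of two carbons, two oxygens and one nitrogen, joined to an aryl ring that bears an isopropyl group. Going round the small ring from the carbon that holds the aryl group, the atoms are C2, N3, O1, C9 and O6, and O6 closes back onto C2. C9 also carries a carbonyl oxygen outside the ring. The isopropyl group stands meta to C7, and none of its bonds changes.

Now follow the atoms from left to right across the arrow. The aryl carbon C7 starts on C2 and ends on N3, so the aryl group has moved from carbon to the neighbouring nitrogen. N3 gives up O1 and takes C7 in its place. That leaves N3 bonded to C2 and C7, as the nitrogen of the isocyanate `CC(C)c1ccc[c:7]([N:3]=[C:2]=[O:6])c1`. C2 gives up C7 and keeps N3 and O6, and C2-O6 rises to a double bond. On the other side of the ring, C9-O6 breaks and O1-C9 rises to a double bond, so C9 departs with O1 and its carbonyl oxygen as carbon dioxide, `O=C=O`. One molecule has become two, and the small ring is gone. How high is the saddle point that connects these structures?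

Each number in a solvent rests on single points at the gas-phase geometries, in electronic energy at B3LYP-D3(BJ)/def2-SVP, and is set against the gas phase; the barrier is counted from the minimum at the reactant end of the path; up to 0.5 kcal/mol counts as about the same. The calculation finds a barrier of 42.1 kcal/mol in the gas phase for this step. The aryl ring stays a six-membered carbon ring on both sides of the arrow, with the isopropyl group in place. The conductor-like model lowers the barrier by 1.0 kcal/mol in acetonitrile and lowers it by 0.5 kcal/mol in toluene: the second counts as about the same as in the gas phase. O1 and C9 are the two ring atoms that leave in carbon dioxide. SMD lowers the barrier by 1.1 kcal/mol in acetonitrile and lowers it by 0.4 kcal/mol in toluene: the second counts as about the same as in the gas phase. The conductor-like model and SMD lie within 0.5 kcal/mol of each other in the barrier, for each solvent. N3 and O6 stay with C2 in the isocyanate group. The charges are IAO charges. The labelled atoms are the aryl carbon C7 and the ring atoms C2, N3, O1, C9 and O6, and at them C7-N3 forms, C7-C2, N3-O1 and C9-O6 break, and C2-O6 and O1-C9 each rise to a double bond. At the transition state the labelled atoms bear 0.36 e more charge, signs aside, than at the reactant end of the path. In every 100 steps computed alike whose labelled atoms bear over 0.10 e more charge, signs aside, at the transition state, acetonitrile in the conductor-like model lowers the barrier in 62, raises it in 17 and leaves it about the same in 21: this step belongs to the 62 with the lower barrier; in SMD acetonitrile lowers this step's barrier.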